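`FC(F)[C:1](C(F)F)=[O+:2][O-:3].CC(C)(C)[OH:5]`

Two molecules stand on the left of the arrow. One has two difluoromethyl groups on C1, and C1 is joined by a double bond to O2. O2 bears a positive formal charge and is joined to O3, which bears a negative formal charge. In the other molecule, O5 sits between a tert-butyl group and H5. The reaction as drawn is `FC(F)[C:1](C(F)F)=[O+:2][O-:3].CC(C)(C)[OH:5]>>CC(C)(C)[O:5][C:1](C(F)F)(C(F)F)[O:2][OH:3]`.

The step drawn here, read from left to right, is an addition of the O-H bond of a single water or alcohol molecule across a carbonyl oxide, computed in the gas phase.

Reading across the arrow, C1-O5 forms, O3-H5 forms and O5-H5 breaks, so H5 moves from O5 to O3. C1-O2 drops to a single bond. C1 has three neighbours on the left, namely two carbons and O2, and gains O5 as a fourth on the right. O5 keeps its bond to the tert-butyl group, and O2 and O3 stay joined in the drawing. The two formal charges of the left side are gone on the right, and each side of the arrow is neutral overall. Nothing in the drawing changes inside the difluoromethyl groups. The drawing leaves open how high the path climbs, where its transition state lies, and how the changes at H5 relate to each other.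

Unless something else is named, barriers are counted from the complex of the two partners and given in electronic energy, in the gas phase, at B3LYP-D3(BJ)/def2-SVP. Bond orders are Wiberg bond orders in the IAO basis and charges are IAO charges.

What do C1-O5, O3-H5 and O5-H5 measure on the climb? Once 25% of the stretch of the path in which the bonds change lies behind, the electronic energy at B3LYP-D3(BJ)/def2-SVP in the gas phase has come to 2.7 kcal/mol above the complex of the two partners; C1-O5 measures 2.12 Å (bond order 0.23), O3-H5 measures 1.70 Å (0.15), O5-H5 measures 1.01 Å (0.72).

Where along the path does the transition state lie? 38% of the stretch of the path in which the bonds change lies before the transition state.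

How high does it stand? The calculation gives a 3.2 kcal/mol barrier above the complex of the two partners, in electronic energy at B3LYP-D3(BJ)/def2-SVP in the gas phase. Beside it the calculation also has a 3.7 kcal/mol barrier above the complex of the two partners, in electronic energy at ωB97M-V/def2-TZVP//B3LYP-D3(BJ)/def2-SVP in the gas phase.

How far have the bonds come at that point? Early or late is judged here by the bond orders: on average the three forming and breaking bonds have come 24% of their way at the transition state (early under 40%, late over 60%), which makes it early; the place on the way, in per cent of the stretch, is a second measure.

Turn now to H5, the atom shared by two of the bonds. Which of O3-H5 and O5-H5 has come further at the transition state? At the transition state, O3-H5 and O5-H5 are about equally far along.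

Do these two bonds change one after the other, or in one movement? Along the path O3-H5 and O5-H5 change together.

And where in the stretch do C1-O5, O3-H5 and O5-H5 each reach the middle of their change? C1-O5 has made half of its change by 50% of the stretch of the path in which the bonds change; O3-H5 has made half of its change by 50% of that stretch; O5-H5 has made half of its change by 51% of that stretch. The path has a single stage.

What do C1-O5, O3-H5 and O5-H5 measure toward the close of the stretch? Once 97% of the stretch of the path in which the bonds change lies behind, the electronic energy at B3LYP-D3(BJ)/def2-SVP in the gas phase has come to 31.6 kcal/mol below the complex of the two partners; C1-O5 measures 1.43 Å (bond order 0.95), O3-H5 measures 0.98 Å (0.80), O5-H5 measures 1.88 Å (0.06).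

The point at 97% of that stretch is not the path's end: its energy stands 5.4 kcal/mol above the minimum at the product end of the path. The calculation gives a -37.0 kcal/mol reaction energy between the minima at the two ends of the path, in electronic energy at B3LYP-D3(BJ)/def2-SVP in the gas phase.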